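Start with what is drawn in `CCC/[CH:7]=[CH:5]/[CH2:8][O:2][CH:3]=[CH2:6]`. A propyl group sits on C7, and C7 is doubly bonded to C5. C5 carries C8, a carbon with two hydrogens, and C8 is bonded to O2. On the other side of O2 stands C3, doubly bonded to C6, and C6 is a bare methylene end. What hangs on the reacting atoms, then? You find one propyl group on C7 and hydrogens everywhere else.

Now walk along the chain: C6, C3, O2, C8, C5, C7. These are the six reacting atoms, and C6 and C7 are the two ends of that stretch. What has to happen to them? C6-C7 forms and O2-C8 breaks. C3-O2 rises to a double bond, and so does C8-C5. C6-C3 drops to a single bond, and so does C5-C7. The whole change is `CCC/[CH:7]=[CH:5]/[CH2:8][O:2][CH:3]=[CH2:6]>>CCC[C@@H:7]([CH2:6][CH:3]=[O:2])[CH:5]=[CH2:8]`, and you arrive at `[CH2:8]=[CH:5][C@H:7]([CH2:6][CH:3]=[O:2])CCC`. In that product C7 carries the propyl group, the vinyl group and the chain with the carbonyl end.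

Where is the fork, if the same bonds change on both paths? It lies in the shape. At the transition state the reacting atoms form a ring of six atoms, and that ring can be a boat or a chair. You have two named paths, the boat path and the chair path, from one reactant to one product.

What would you say from the structures alone? A forecaster reasoned from the drawings with no number in hand. The forecaster reasoned that the propyl group on C7 would cost little in the chair. The forecaster pictured the two partial double bonds of the boat as eclipsed, and it mistakenly thought that hydrogens on C6 and C8 would come into contact, though those carbons lie diagonally across the boat, whose bow and stern are C3 and C5. The forecaster argued that the bare vinyl end would give the boat no special help. The forecaster judged that the propyl group would add only a small further penalty to the boat. The forecaster expected that the chair barrier would lie below the boat barrier, and it guessed a definite size for that gap.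

Before any number, note that energies are given in electronic energy at ωB97M-V/def2-TZVP//B3LYP-D3(BJ)/def2-SVP in the gas phase, unless something else is named, and a barrier is counted from the reactant at its lowest located minimum. On the order of the two paths, the blind forecast that the chair path would have the lower barrier holds: the barrier in electronic energy above the reactant at its lowest located minimum at ωB97M-V/def2-TZVP//B3LYP-D3(BJ)/def2-SVP in the gas phase on the chair path, 33.1 kcal/mol, is lower than that on the boat path, 37.6 kcal/mol. The blind forecast of 6.0 kcal/mol for the gap by which the chair path would lie below the other, both barriers taken in electronic energy above the reactant at its lowest located minimum at ωB97M-V/def2-TZVP//B3LYP-D3(BJ)/def2-SVP in the gas phase, came out 1.5 kcal/mol too large, which counts as a hit.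

How do the two paths stand, then? The barrier in electronic energy above the reactant at its lowest located minimum at ωB97M-V/def2-TZVP//B3LYP-D3(BJ)/def2-SVP in the gas phase of the chair path lies 4.5 kcal/mol below that of the boat path, and the chair path is favoured over the boat path, of the paths computed. For the overall change, the reaction energy in electronic energy between the separate, relaxed molecules of the two sides at ωB97M-V/def2-TZVP//B3LYP-D3(BJ)/def2-SVP in the gas phase on the boat path, -15.5 kcal/mol, and that on the chair path, -15.5 kcal/mol, are about the same. Next to these stands a second pair of barriers: the barrier in electronic energy above the reactant at its lowest located minimum at B3LYP-D3(BJ)/def2-SVP in the gas phase on the boat path, 31.9 kcal/mol, is higher than that on the chair path, 28.5 kcal/mol.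

Now go to the transition states themselves, and keep your eye on two bonds at each: C6-C7 and O2-C8. As you read how far each bond has come, note that by bond order is meant the Wiberg bond order in the IAO basis, by charge the IAO charge, at B3LYP-D3(BJ)/def2-SVP.

What does the boat look like at its saddle point? The optimised structure has 2.43 Å for C6-C7 and 2.00 Å for O2-C8 at the boat transition state. At the boat transition state, O2-C8 is further along than C6-C7. Turn to the chair. Its optimised structure has 2.35 Å for C6-C7 and 1.94 Å for O2-C8 at the chair transition state, and O2-C8 is further along than C6-C7 at the chair transition state.

Set the two shapes side by side, one bond at a time. For the bond that forms, C6-C7 at the boat transition state, 2.43 Å, is longer than that bond at the chair transition state, 2.35 Å. For the bond that breaks, O2-C8 at the boat transition state, 2.00 Å, is longer than that bond at the chair transition state, 1.94 Å. And where do the saddle points stand along the path? The transition state is central in both paths.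

What about the charges? The two paths are about the same in the charge on O2, the charge on C8 and the charge on C7, all at the transition state. The boat has a charge of -0.35 e on C6 at the boat transition state, and the chair has a charge of -0.33 e on C6 at the chair transition state.

Does the barrier go along with the C6-C7 distance at the transition state?

In this pair the lower barrier in electronic energy above the reactant at its lowest located minimum at ωB97M-V/def2-TZVP//B3LYP-D3(BJ)/def2-SVP in the gas phase goes with the shorter C6-C7 distance at the transition state.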